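The bonds to look at in `CCOc1cn[c:4]([O:6]/[CH:1]=[N:2]/C)nc1>>CCOc1cn[c:4]([N:2](C)[CH:1]=[O:6])nc1` are C4-N2, which forms, and C4-O6, which breaks. The ring carbon C4 trades its oxygen for a nitrogen, while the chain O6, C1, N2 stays in one piece. Along the way O6-C1 rises to a double bond and C1-N2 drops to a single bond. C1 ends up as a formyl carbon on N2, and N2 keeps its methyl group.

Now the one change. The ring has six atoms, with a ring nitrogen on each side of C4. In `CCOc1cn[c:4]([O:6]/[CH:1]=[N:2]/C)nc1` the ring carbon opposite C4 carries an ethoxy group. In `C/[N:2]=[CH:1]/[O:6][c:4]1ncc(-c2ccccc2Cl)cn1` that same position carries a 2-chlorophenyl group. Everything else is identical. Neither group stands on an atom that gains or loses a bond, or next to one: two ring atoms lie between the substituted carbon and C4 on either side.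

That leaves some plain questions. Does a swap at that position reach the barrier at all? Does it touch the two bonds at C4, or the charges around them? Does it change where the step ends?

Start with the barrier, the number a chemist wants from any rearrangement. Energies are given in electronic energy at ωB97M-V/def2-TZVP//B3LYP-D3(BJ)/def2-SVP in the gas phase and a barrier is counted from the reactant at its lowest located minimum, unless something else is named. Across this pair, from the 2-chlorophenyl member to the ethoxy member the barrier in electronic energy above the reactant at its lowest located minimum at ωB97M-V/def2-TZVP//B3LYP-D3(BJ)/def2-SVP in the gas phase goes up by 4.5 kcal/mol, from 34.7 kcal/mol to 39.2 kcal/mol.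

Then the transition states. The bond orders are of Wiberg's kind, in the IAO basis and the charges are IAO charges, at B3LYP-D3(BJ)/def2-SVP. The group sits on the ring, and C4 is the ring atom in play. The bond to ask about next is C4-O6, the one the ring already owns: how far has it broken in each member? Then C4-N2: how far has it formed? And what charge do C4, O6 and N2 carry at that point? The two members are about the same in the share of its change in bond order that C4-N2 has made, the share of its change in bond order that C4-O6 has made, the charge on C4, the charge on O6 and the charge on N2, all at the transition state. Along the path, the transition state is central in both members.

The finished product has C4-N2 in place and the formyl group on N2. How do the two members compare at that end of the step? The reaction energy in electronic energy between the reactant and the product, each at its lowest located minimum at ωB97M-V/def2-TZVP//B3LYP-D3(BJ)/def2-SVP in the gas phase for the ethoxy member, -23.1 kcal/mol, is higher than that for the 2-chlorophenyl member, -24.2 kcal/mol.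

One check remains, with the method that produced the geometries: the barrier in electronic energy above the reactant at its lowest located minimum at B3LYP-D3(BJ)/def2-SVP in the gas phase for the 2-chlorophenyl member, 33.6 kcal/mol, is lower than that for the ethoxy member, 37.6 kcal/mol.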